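The bonds that have to be made and broken are named by the atom labels of this reaction: `C[C@:8]12C[C@H](C(N)=O)[C@H:1]([N:2]=[N:9]1)[N:7]=[N:4]2>>C[C:8]1=[N:9][N:2]=[CH:1][C@@H](C(N)=O)C1.[N:7]#[N:4]`. As drawn, from left to right, this step is a retro-Diels-Alder loss of dinitrogen from the bicyclic adduct of an azine and an alkene. Two bonds break, C8-N4 and N7-C1, and every bond of the products joins atoms already bonded in the reactant. The reactant is a neutral bicycle with C8 and C1 as bridgeheads, linked by three bridges of two atoms each: N4 with N7, N9 with N2, and a methylene carbon with the ring carbon that bears the amide group. That ring carbon is bonded to C1, and the methylene carbon is bonded to C8. Beyond its three ring bonds, C8 carries a methyl group, while C1 carries a hydrogen. On the product side, N4 and N7 make up dinitrogen, in which the two atoms share a triple bond in place of the double bond drawn in the reactant. The other product is a neutral monocycle, a six-membered ring of four carbon atoms and two nitrogen atoms. In this ring, C8-N9 rises to a double bond, C1-N2 rises to a double bond, and N2-N9 drops to a single bond. Each of C8 and C1 has four neighbours in the reactant and three in the ring. The two levels differ in how the energy is computed, not in the structures: the geometries are those of B3LYP-D3(BJ)/def2-SVP; each reaction energy is taken between the separate, relaxed molecules of the two sides; electronic energies in the gas phase are used throughout. This step's reaction energy reads -39.7 kcal/mol at M06-2X/def2-TZVP and -37.7 kcal/mol at ωB97M-V/def2-TZVP; that is a shift of +2.0 kcal/mol. Over 538 counted steps of this class, the shift has a median of +2.1 kcal/mol, eight of ten from +1.8 kcal/mol to +2.5 kcal/mol; this step, one of those counted, lies inside that span. For a further step in this class, the reaction energy at ωB97M-V/def2-TZVP is estimated as the one at M06-2X/def2-TZVP plus 2.1 kcal/mol, give or take 0.4 kcal/mol (how far that span reaches from its median); such a margin covers the move from one level to the other and says nothing of the error left at the second. Worked on this step, -39.7 kcal/mol plus 2.1 kcal/mol makes -37.6 kcal/mol; the calculation at ωB97M-V/def2-TZVP has -37.7 kcal/mol, a gap of 0.1 kcal/mol, inside the margin.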